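What could the forecaster see, and what not? It saw the structures, the bonds that change, the level and the medium, and it saw no number from any calculation. The step runs as `C1CC1[N+:3](=[CH2:6])[O-:2].COC(=O)C[C:8]#[CH:5]>>COC(=O)C[C:8]1=[CH:5][CH2:6][N:3](C2CC2)[O:2]1`. The step drawn here, read from left to right, is a 1,3-dipolar cycloaddition of a nitrone to an alkyne. Partner A is `[CH2:6]=[N+:3]([O-:2])C1CC1`, which bears O2, N3 and C6, and partner B is `[CH:5]#[C:8]CC(=O)OC`, which bears C5 and C8.

What can anyone read off the drawing? Two bonds form: C6-C5 and O2-C8. C6-N3 drops to a single bond. C5-C8 is drawn triple on the left and double on the right. The product holds a ring of five atoms. The ester group stands one methylene away from C8, and the cyclopropyl group stays on N3. C6 is a methylene end with no substituent. The drawing leaves three things open: the height of the climb, the length of the two new bonds at the saddle point, and the place of that point along the path.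

How high should the climb be? The forecaster judged that the substituents would matter little electronically. It reasoned that the ester group would exert only a mild pull on the triple bond. The forecaster assumed that the cyclopropyl group would not change the character of partner A much. It expected the open methylene end to make partner A fairly reactive and the electronic barrier moderate. It also expected the loss of freedom in joining two molecules to add a cost in free energy.

And the distances? The forecaster mistook C6 for the more nucleophilic end of partner A, though in a nitrone that end is the oxygen. It thought that C5 would be the more electrophilic end of partner B. It expected the carbon-carbon distance to be the shorter of the two, with the carbon-oxygen distance somewhat longer at the substituted carbon C8. The forecaster argued that both distances should stay long, since the change from alkyne to alkene would be only partly begun at the saddle point. It concluded that the transition state should be early.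

Now each claim has to meet its number. How high is the climb, and how much does the figure depend on the method? Here the level is ωB97M-V/def2-TZVP//B3LYP-D3(BJ)/def2-SVP in the gas phase, energies are told in free energy (harmonic, 1 M) and a barrier is measured from the separated molecules, save where something else is named. One set of structures, the saddle point and the minima on both sides as optimised at B3LYP-D3(BJ)/def2-SVP, gives a barrier in free energy (harmonic, 1 M) above the separated molecules in the gas phase of 17.3 kcal/mol at B3LYP-D3(BJ)/def2-SVP, 16.7 kcal/mol at B3LYP-D3(BJ)/6-31G(d), 23.2 kcal/mol at M06-2X/6-311+G(d,p), 20.1 kcal/mol at ωB97X-D/def2-SVP and 23.2 kcal/mol at ωB97M-V/def2-TZVP. The blind forecast of 27.5 kcal/mol for the barrier in free energy (harmonic, 1 M) above the separated molecules at ωB97M-V/def2-TZVP//B3LYP-D3(BJ)/def2-SVP in the gas phase was 4.3 kcal/mol too high. The step as a whole comes with a reaction energy of -39.4 kcal/mol at ωB97M-V/def2-TZVP//B3LYP-D3(BJ)/def2-SVP in the gas phase, in free energy (harmonic, 1 M), between the separate, relaxed molecules of the two sides.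

What do the separated partners offer each other in frontier orbitals? The calculation places the HOMO of partner A at -6.1 eV at B3LYP-D3(BJ)/def2-SVP and the LUMO of partner B at 0.1 eV at B3LYP-D3(BJ)/def2-SVP. Partner B brings the HOMO of partner B at -7.5 eV at B3LYP-D3(BJ)/def2-SVP, and partner A brings the LUMO of partner A at -0.7 eV at B3LYP-D3(BJ)/def2-SVP. The gap from the HOMO of partner B to the LUMO of partner A at B3LYP-D3(BJ)/def2-SVP, 6.8 eV, is larger than the gap from the HOMO of partner A to the LUMO of partner B at B3LYP-D3(BJ)/def2-SVP, 6.2 eV.

Does the path pause anywhere on the way over? Along the path the bonds change in one stage. The saddle point has a single imaginary frequency of 428i cm-1. Which motions make up that mode? C6-C5 makes up 66% of the stretching of the two forming bonds in the imaginary mode, and O2-C8 makes up 34% of the stretching of the two forming bonds in the imaginary mode.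

What, then, do the new bonds measure at that point? The optimised structure has C6-C5 measuring 2.12 Å at the transition state. The forecast of 2.20 Å for C6-C5 was 0.08 Å too long, which counts as a hit. For the other new bond it has O2-C8 measuring 2.17 Å. The forecast of 2.35 Å for O2-C8 was 0.18 Å too long. The finished ring has C6-C5 measuring 1.51 Å at the product end of the path and O2-C8 measuring 1.36 Å.

A length alone leaves open how far the change has gone, and that question needs a scale. Bond orders are Wiberg bond orders in the IAO basis and charges are IAO charges, at B3LYP-D3(BJ)/def2-SVP. On this scale the saddle point has C6-C5 with a bond order of 0.38 at the transition state and O2-C8 with a bond order of 0.28. Alongside these stand C6-N3 with a bond order of 1.38, C5-C8 with a bond order of 2.48 and N3-O2 with a bond order of 1.22. The calculation assigns a synchronicity of 0.84 at the transition state. C6-C5 has made 38% of its change in bond order at the transition state, and O2-C8 has made 27% of its change in bond order. The two forming bonds have made 32% of their change in bond order on average. The blind forecast that the transition state would be early holds: the transition state is early.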